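Question: trace the step `c1n[c:8](C2OCCO2)[n:1][n:9][cH:7]1.CO[C:3]#[CH:6]>>CO[c:3]1[cH:7]cn[c:8](C2OCCO2)[cH:6]1.[N:1]#[N:9]` from its reactant end to its product end, bond by bond, and state where the transition state lies and how high the barrier is.

Answer: at the reactant end stand the two partners. One of them, `c1n[c:8](C2OCCO2)[n:1][n:9][cH:7]1`, is a six-membered ring with three nitrogen atoms. N9 and N1 are neighbours in that ring and lie between C7 and C8 on one side; on the other side, the way from C7 to C8 runs through an unlabelled carbon and the third nitrogen. C7 carries a hydrogen, and C8 carries a five-membered ring with two oxygen atoms. The other partner, `CO[C:3]#[CH:6]`, has a triple bond between C3 and C6; C3 carries the methoxy group and C6 a hydrogen.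

Comparing the two sides of the arrow gives the bonds that must change. C7-C3 and C8-C6 form, and C7-N9 and N1-C8 break. The new six-membered ring runs through C3, C7, the unlabelled carbon, the remaining nitrogen, C8 and C6. N1 and N9 leave as dinitrogen. The methoxy group stays on C3, and the ring with the two oxygen atoms stays on C8.

As drawn, from left to right, this step is a Diels-Alder reaction of a triazine or pyridazine with an alkyne in which dinitrogen leaves in the same kinetic step. From the saddle point the path followed at this level leads down to the aromatic ring and dinitrogen; at the bicyclic adduct's geometry, far below the saddle point, it crosses a nearly flat shelf, falling only a little, without stopping at a minimum: on this path cycloaddition and loss of dinitrogen are one step.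

The figures need a convention: here the level is B3LYP-D3(BJ)/def2-SVP in the gas phase, energies are told in electronic energy and a barrier is measured from the complex of the two partners, save where something else is named. By bond order is meant the Wiberg bond order in the IAO basis, by charge the IAO charge.

Where does the transition state lie on the stretch in which the bonds change? 14% of the stretch of the path in which the bonds change lies before the transition state. How far has it come by the bond orders? The four forming and breaking bonds have made 19% of their change in bond order at the transition state, on average: by that measure (under 40% early, over 60% late) it is early; where it lies on the way, in per cent of the stretch, is another measure. How high is the barrier? The climb comes out as a 25.3 kcal/mol barrier at B3LYP-D3(BJ)/def2-SVP in the gas phase, in electronic energy, above the complex of the two partners, next to a 26.6 kcal/mol barrier at ωB97M-V/def2-TZVP//B3LYP-D3(BJ)/def2-SVP in the gas phase, in electronic energy, above the complex of the two partners.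

The atoms to look at on the saddle point are C7 and C8, with their bonds to C3, C6, N9 and N1. At 14% of the stretch of the path in which the bonds change, the electronic energy at B3LYP-D3(BJ)/def2-SVP in the gas phase is 25.3 kcal/mol above the complex of the two partners, with C7-C3 at 2.16 Å (bond order 0.32), C8-C6 at 2.20 Å (0.32), C7-N9 at 1.38 Å (1.27), N1-C8 at 1.38 Å (1.21).

Do C7-C3 and C8-C6 change together or one after the other? Along the path C7-C3 and C8-C6 change together. Where along the stretch is each of these two bonds half changed? C7-C3 is half changed at 24% of the stretch of the path in which the bonds change, and C8-C6 is half changed at 25% of that stretch. And how do C7-N9 and N1-C8 stand to the bonds that form? Along the path C7-N9 lags behind C7-C3, and along the path C8-C6 changes before N1-C8. Where are C7-N9 and N1-C8 half changed? C7-N9 is half changed at 74% of the stretch of the path in which the bonds change, and N1-C8 is half changed at 73% of that stretch. The path runs in two stages through a single transition state, with no minimum between them.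

Now turn to N9 and N1, and to their bonds with C7 and C8. At 75% of the stretch of the path in which the bonds change, the electronic energy at B3LYP-D3(BJ)/def2-SVP in the gas phase is 31.9 kcal/mol below the complex of the two partners, with C7-C3 at 1.48 Å (bond order 1.05), C8-C6 at 1.48 Å (1.06), C7-N9 at 1.70 Å (0.71), N1-C8 at 1.71 Å (0.68). At 75% of that stretch the path is not yet at its end: the energy there lies 72.2 kcal/mol above the minimum at the product end of the path. For the whole step, the calculation gives a reaction energy of -104.1 kcal/mol at B3LYP-D3(BJ)/def2-SVP in the gas phase, in electronic energy, between the minima at the two ends of the path.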